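When the trifluoromethyl radical meets this substrate, how long is the forming carbon-carbon bond at the transition state, and what is the barrier?

The reaction as drawn is `[CH2:6]=[C:5](CN(Cc1ccccc1)C)C(c1cc2ccc(cc2cc1)N(C)C)=O.F[C:9](F)F>>[C:5]([CH2:6][C:9](F)(F)F)(C(c1cc2c(cc1)cc(cc2)N(C)C)=O)CN(C)Cc1ccccc1`. The change drawn is an attack of a carbon radical on the methylene end of an alkene that bears a carbonyl group.

Consider the reacting atoms in the drawing. In the substrate, C5 and C6 share a double bond, and C6 is the methylene end, carrying two hydrogens and no other group. C5 carries the two substituents. One is a carbonyl group joined to a naphthalene ring, which bears a dimethylamino group. The other is a methylene group leading to a nitrogen that bears a methyl and a benzyl group. C9 is the radical carbon and carries three fluorines. One bond has to form, C6-C9, and none has to break. C6-C5 becomes single, and in the drawn product C5 is the radical carbon.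

Two questions about geometry are open. How close are C6 and C9 in the transition state, and how much has C6-C5 stretched there? For comparison, the substrate's alkene bond has C6-C5 measuring 1.33 Å at the start of the path. The optimised transition state has C6-C9 measuring 2.47 Å at the transition state and a C6-C5 distance of 1.34 Å at the saddle. Beside these stand a C6-C9 distance of 1.51 Å in the path's last minimum and a C6-C5 distance of 1.49 Å at the path's end.

What does it cost to reach this geometry? For the energies, barriers count from the partners' complex, as gas-phase electronic energy. OrbMol v2 (a neural network potential) produced the structures and energies. This addition has a 1.5 kcal/mol barrier. And where does the step finish? The calculation places it at a reaction energy of -42.5 kcal/mol, between the minima at either end. Only one starting conformer and arrangement of the partners was followed. The potential stands in for ωB97M-V/def2-TZVPD.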